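Start at the reactant end of the path, with the molecule as drawn, and take only what the drawing shows: `CS[S@](=O)CC#N`. The step as drawn is `N#CC[S@:9]([S:4][CH3:1])=[O:6]>>[CH2:1]=[S:4].N#CC[S:9][OH:6]`. As drawn, from left to right, this step is a syn elimination of a thiosulfinate over five centres, giving a thiocarbonyl compound and a sulfenic acid.

What does the drawing commit to? S9 carries O6, the cyanomethyl group and S4; S4 carries the methyl carbon C1, and C1 carries H1. On the left, S9 and O6 are joined by a double bond, and S4 and C1 by a single bond. On the right, C1 and S4 stand alone as a thiocarbonyl compound, the former H1 is bonded to O6, and S9 keeps the cyanomethyl group and O6. Held side by side, the two ends demand this: H1-C1 breaks, S4-S9 breaks and H1-O6 forms. C1-S4 rises to a double bond and S9-O6 drops to a single bond. The reacting atoms are H1, C1, S4, S9 and O6. H1 has to pass from C1 to O6, and at the transition state the reacting atoms form a ring of five atoms.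

A sceptic fixes the terms next. By bond order is meant the Wiberg bond order in the IAO basis, by charge the IAO charge. The level is B3LYP-D3(BJ)/def2-SVP in the gas phase and the energies are given in electronic energy, unless something else is named; a barrier is counted from the minimum at the reactant end of the path.

How long are H1-O6, H1-C1 and S4-S9 as the stretch of bond change opens? 2% into the stretch of the path in which the bonds change, the electronic energy at B3LYP-D3(BJ)/def2-SVP in the gas phase stands at 2.1 kcal/mol above the minimum at the reactant end of the path; H1-O6 is 1.92 Å long (bond order 0.06), H1-C1 is 1.11 Å long (0.89), S4-S9 is 2.35 Å long (0.69).

Now to the saddle point itself. Where on the path does it lie? The transition state comes at 53% of the stretch of the path in which the bonds change. How high is it? The calculation gives a barrier of 17.7 kcal/mol in electronic energy above the minimum at the reactant end of the path at B3LYP-D3(BJ)/def2-SVP in the gas phase. Beside it stands a barrier of 28.4 kcal/mol in electronic energy above the minimum at the reactant end of the path at ωB97M-V/def2-TZVP//B3LYP-D3(BJ)/def2-SVP in the gas phase.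

How far have H1-O6, H1-C1 and S4-S9 moved by then, taken as a set? The three forming and breaking bonds have made 58% of their change in bond order at the transition state, on average: by that measure (under 40% early, over 60% late) it is central; where it lies on the way, in per cent of the stretch, is another measure. And how do the three stand against one another there? At the transition state, H1-O6, H1-C1 and S4-S9 are about equally far along. Where, bond by bond, does the change reach its midpoint? H1-O6 is half changed at 51% of the stretch of the path in which the bonds change, H1-C1 is half changed at 51% of that stretch, and S4-S9 is half changed at 51% of that stretch.

Does H1 leave C1 and arrive at O6 in separate moves, or do H1-C1 and H1-O6 share one course? Along the path H1-C1 and H1-O6 change together. The path has a single stage.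

Past the saddle point, one more check remains. What remains of H1-C1 and S4-S9, and how firmly is the former H1 held by O6, at the last point of the stretch? 96% into the stretch of the path in which the bonds change, the electronic energy at B3LYP-D3(BJ)/def2-SVP in the gas phase stands at 12.7 kcal/mol above the minimum at the reactant end of the path; H1-O6 is 1.00 Å long (bond order 0.77), H1-C1 is 1.93 Å long (0.09), S4-S9 is 2.82 Å long (0.18). The calculation finds a reaction energy of 11.9 kcal/mol in electronic energy between the minima at the two ends of the path at B3LYP-D3(BJ)/def2-SVP in the gas phase. A basis as small as def2-SVP describes oxidised sulfur poorly. With the geometries unchanged, a better level, ωB97M-V/def2-TZVP, gives this step a reaction energy of +20.8 kcal/mol.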